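`C[c:6]1[cH:9][n:2][c:5](N)[nH:8]1`

The ring in which the bonds change has four atoms: N8, C5, C9 and C6. In the starting material `C[c:6]1[cH:9][n:2][c:5](N)[nH:8]1` these four belong to a five-membered ring, whose fifth member is N2. N2 lies between C5 and C9. C5 carries the amino group, C6 carries the methyl group, and N8 carries a hydrogen.

The product is `[H]/[N:8]=[C:6](\C)[CH:9]1[N:2]=[C:5]1N`. Reading the two drawings side by side gives the bookkeeping. N8-C5 breaks, so the five-membered ring opens. C5-C9 forms, so C5, C9 and N2 end up in a three-membered ring. In the product drawing N8 is joined to C6 by a double bond, and C6 hangs as a side chain on C9, with its methyl group and the hydrogen on N8 still in place. The whole change written out is `C[c:6]1[cH:9][n:2][c:5](N)[nH:8]1>>[H]/[N:8]=[C:6](\C)[CH:9]1[N:2]=[C:5]1N`.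

Three questions are open. How high is the climb from a five-membered ring to a three-membered one? Where along the way does the top of the path lie? And do the breaking and the forming of the two bonds run side by side, or does one of them go in front of the other?

Two conventions come in before any number. For the bonds, bond orders are Wiberg bond orders in the IAO basis. For the energies, energies are given in electronic energy at B3LYP-D3(BJ)/def2-SVP in the gas phase, unless something else is named, and a barrier is counted from the minimum at the reactant end of the path.

The place to begin is the start of the stretch, with an eye on the distance across the ring between C5 and C9 and on the bond that holds the amino-bearing carbon to N8. The calculation gives that at 1% of the stretch of the path in which the bonds change the electronic energy at B3LYP-D3(BJ)/def2-SVP in the gas phase is 22.2 kcal/mol above the minimum at the reactant end of the path, with C5-C9 at 2.13 Å (bond order 0.03), N8-C5 at 1.48 Å (1.07).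

The next thing to look at is the top of the path, and the same two pairs of atoms there: how long has the gap between N8 and C5 become, and how close has C9 come to C5? According to the calculation, at 71% of that stretch the energy is 89.0 kcal/mol, with C5-C9 at 1.85 Å (bond order 0.42), N8-C5 at 2.25 Å (0.20).

Where does the saddle point stand on this stretch? The calculation finds that the transition state lies at 71% of the stretch of the path in which the bonds change.

For the height of the climb the calculation gives a barrier of 89.0 kcal/mol in electronic energy above the minimum at the reactant end of the path at B3LYP-D3(BJ)/def2-SVP in the gas phase. On the same geometries, the second method gives a barrier of 88.5 kcal/mol in electronic energy above the minimum at the reactant end of the path at ωB97M-V/def2-TZVP//B3LYP-D3(BJ)/def2-SVP in the gas phase.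

What remains is the question of sequence between the ring opening and the ring closing. The calculation finds that along the path C5-C9 lags behind N8-C5.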